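`CCOC(=O)C[CH2:3][C@H:7](C)[O:5][C:6](SC)=[S:9]>>CCOC(=O)C/[CH:3]=[CH:7]\C.CS[C:6](=[O:5])[SH:9]`

`CS[C:6](=[S:9])[O:5][C@@H:7](C)[CH2:3]CCOC(C)=O>>CS[C:6]([SH:9])=[O:5].CC(=O)OCC/[CH:3]=[CH:7]\C`

Read from left to right, both reactions drawn here are of one class: each is a Chugaev elimination.

Both members share the same reacting core. C7 is a secondary carbon carrying a methyl group and, through O5, a xanthate: O5 is bonded to C6, and C6 carries a methylsulfanyl group and a double bond to S9. C3 is the chain carbon bonded to C7, and H3 is one of its hydrogens. The bond changes are the same in both reactions. The H3-S9 bond forms, the H3-C3 bond breaks and the C7-O5 bond breaks. C3-C7 rises to a double bond, O5-C6 rises to a double bond and C6-S9 drops to a single bond.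

The one changed group hangs from the methylene bonded to C3. In the ethoxycarbonyl member that methylene carries the ethoxycarbonyl group; in the acetoxymethyl member it carries the acetoxymethyl group, a methylene capped by an acetate. Each group stands one carbon away from C3, on no atom that gains or loses a bond.

Each reaction gives two products. One is common to both: C6 now has a double bond to O5, a single bond to S9, which holds the former H3, and its methylsulfanyl group. The other is a cis alkene with the methyl group on C7 and the chain, with its changed group intact, on C3.

No structure is optimised anew in the solvent model: the geometries are the gas-phase ones; for either member a barrier is the height above the reactant at its lowest located minimum; the kind of energy and the level stay the same throughout: electronic energy, at B3LYP-D3(BJ)/def2-SVP; two barriers that lie 1.0 kcal/mol or less apart count as too close to call. In the gas phase the calculation gives 37.6 kcal/mol for the ethoxycarbonyl member and 36.7 kcal/mol for the acetoxymethyl member; at 0.9 kcal/mol apart the two are too close to call. The barriers in a conductor-like polarizable continuum model of acetonitrile are 35.2 kcal/mol for the ethoxycarbonyl member and 32.3 kcal/mol for the acetoxymethyl member; the acetoxymethyl member's is the lower by 2.9 kcal/mol. The barriers move by -2.4 kcal/mol for the ethoxycarbonyl member and by -4.4 kcal/mol for the acetoxymethyl member between the gas phase and the conductor-like model of acetonitrile; the gap, the acetoxymethyl member's barrier less the ethoxycarbonyl member's, goes from -0.9 kcal/mol to -2.9 kcal/mol: a move of 2.0 kcal/mol. With 117 pairs of 137 reactions of this class counted, a barrier's move has a median size of 1.6 kcal/mol, a gap's move one of 0.6 kcal/mol, and eight of ten gaps move by no more than 1.4 kcal/mol; among the 85 pairs with a called gap in the gas phase the order is the same in the conductor-like model of acetonitrile for 73, the other way round for none and too close to call for 12; this pair is among those counted. When a further pair of the class is taken up, the gap in the conductor-like model of acetonitrile is estimated as the gap in the gas phase, plus or minus 1.4 kcal/mol in eight cases of ten; a single barrier is another matter: its median move, 1.6 kcal/mol, is at least twice the gap's, 0.6 kcal/mol; the 1.4 kcal/mol comes from the spread of the gaps' moves and says nothing of the error of the continuum model. Worked on this pair: a move of 2.0 kcal/mol, beyond the allowance of 1.4 kcal/mol; the order of the two is too close to call in the gas phase and called in the conductor-like model of acetonitrile, with the acetoxymethyl member the lower.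

How often such an estimate holds was counted on some computed cases of the class; for further cases it may hold less often.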